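`[H]/[N:4]=[C:6](\N)[N:2]1C[C:3]1(C)[CH3:5]`

Let us start with the bonds. N4-H5 forms, C5-H5 breaks, and C3-N2 breaks. We draw the whole step on the board as `[H]/[N:4]=[C:6](\N)[N:2]1C[C:3]1(C)[CH3:5]>>C[C:3](C[N:2]=[C:6](N)[NH2:4])=[CH2:5]`. The starting material `[H]/[N:4]=[C:6](\N)[N:2]1C[C:3]1(C)[CH3:5]` has a three-membered ring that holds N2 and C3. C3 bears two methyl groups, and C5 is the carbon of the one that gives up H5. N2 also carries C6, the carbon of the amidine unit, and C6 is doubly bonded to N4 and singly bonded to an amino group.

Now we follow the hydrogen. H5 leaves C5 and arrives on the imine nitrogen N4. In the same step the small ring opens at C3-N2. Around these events the drawing rearranges itself. C3-C5 rises to a double bond. C6-N2 rises to a double bond. C6-N4 drops to a single bond. What we end with is the open-chain guanidine `[CH2:5]=[C:3](C)C[N:2]=[C:6](N)[NH2:4]`, with a terminal methylene end at C5. At the saddle point the reacting atoms N4, H5, C5, C3, N2 and C6 form a ring of six atoms.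

The saddle point and the minima on both sides of it were optimised at B3LYP-D3(BJ)/def2-SVP in the gas phase. The other two levels are single points on those geometries. So here are the questions for the board. How high is the climb for this hydrogen shift with ring opening? How much does that number move when we leave the level of the geometries for each of the other two?

Our convention for the board is this: energies are given in electronic energy at B3LYP-D3(BJ)/def2-SVP in the gas phase, unless something else is named, and a barrier is counted from the minimum at the reactant end of the path.

We take the shifts to begin with, one level after the other. The calculation gives that, set against B3LYP-D3(BJ)/def2-SVP, M06-2X/def2-TZVP//B3LYP-D3(BJ)/def2-SVP raises the barrier, counted from the minimum at the reactant end of the path, by 7.7 kcal/mol, both in electronic energy in the gas phase. Going on to the next level, the calculation gives that, set against B3LYP-D3(BJ)/def2-SVP, ωB97M-V/def2-TZVP//B3LYP-D3(BJ)/def2-SVP raises the barrier, counted from the minimum at the reactant end of the path, by 5.6 kcal/mol, both in electronic energy in the gas phase.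

Now we write the heights themselves, in the same order of levels. According to the calculations, the barrier in electronic energy above the minimum at the reactant end of the path in the gas phase, always with the saddle point and the minima on both sides as optimised at B3LYP-D3(BJ)/def2-SVP, comes to 29.3 kcal/mol at B3LYP-D3(BJ)/def2-SVP, 37.0 kcal/mol at M06-2X/def2-TZVP and 34.9 kcal/mol at ωB97M-V/def2-TZVP.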